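Let us put on the board what the forecaster could see: the drawn reaction `CO[CH2:3][CH2:8][NH:6][CH:9]=O>>CO[CH2:3][CH:9]=O.[NH:6]=[CH2:8]`, the list of bonds that change, and the method to be used. It could see no length, no energy and no bond order from the calculation.

We read the drawing ourselves before we go on. In the reactant `CO[CH2:3][CH2:8][NH:6][CH:9]=O`, C3 is bonded to C8, C8 to N6, and N6 to the formyl carbon C9. On the product side stand `CO[CH2:3][CH:9]=O` and `[CH2:8]=[NH:6]`. C3-C9 forms. C3-C8 breaks, and N6-C9 breaks. C8-N6 rises to a double bond. The four reacting atoms C3, C8, N6 and C9 make a ring of four at the saddle point.

Now the forecast. The forecaster reasoned that a four-membered cyclic saddle point offers poor orbital overlap, so the barrier should stand high above the reaction enthalpy. It reasoned that the methoxy group would give only weak support to C3 at the saddle point. The forecaster mistakenly judged the formyl group to be a poor migrating group, because it pictured the carbonyl pi system as orthogonal to the forming and breaking bonds; in fact formyl generally migrates well, since that pi system can take part in a shift. On the geometry, the forecaster argued that C3-C8 should be strongly stretched, because it thought this bond carries the migrating alkyl fragment. The forecaster held that N6-C9 is strengthened in the reactant by amide conjugation, and that it should be less advanced in breaking. The forecaster assumed a clearly endothermic step with well advanced bond changes, and it concluded that the transition state would be late.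

We turn to the geometry. In the reactant the calculation gives a C3-C8 distance of 1.52 Å in the reactant as the data set optimised it and an N6-C9 distance of 1.37 Å. At the saddle point it gives 2.04 Å for C3-C9 and 2.41 Å for C3-C8 and 1.69 Å for N6-C9 at the transition state. The mode that belongs to this structure has a single imaginary frequency of 693i cm-1.

Next we ask how far each bond has come, and for that we need a convention: charges are IAO charges and bond orders are Wiberg bond orders in the IAO basis, at B3LYP-D3(BJ)/def2-SVP on the data set's geometries. On the two breaking bonds: C3-C8 has made 75% of its change in bond order at the transition state, and N6-C9 has made 50% of its change in bond order. On the forming bond: C3-C9 has made 46% of its change in bond order. The calculation also gives C8-N6 with a bond order of 1.43. For the ring as a whole, on average the three forming and breaking bonds stand at 57% of their change in bond order, and the calculation gives a synchronicity of 0.84 at the transition state.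

Now the energies, and again the convention goes on the board beforehand: the level is B97-D3/def2-mSVP in the gas phase and the energies are given in enthalpy, unless something else is named; a barrier is counted from the reactant as the data set optimised it. The energies at B97-D3/def2-mSVP are those of the data set of Grambow, Pattanaik and Green; the set checked that the motion of the imaginary mode fits the bonds that change and reports no path followed down from the saddle point; bond orders, charges and any energy named at B3LYP-D3(BJ)/def2-SVP are ours, on the data set's geometries. For the forward climb the calculation gives a barrier of 91.4 kcal/mol in enthalpy at B97-D3/def2-mSVP in the gas phase (above the reactant as the data set optimised it). Between the two sides it gives a reaction energy of 35.2 kcal/mol in enthalpy at B97-D3/def2-mSVP in the gas phase (between the two sides as the data set optimised them). For the way back it gives a reverse barrier of 56.3 kcal/mol in enthalpy at B97-D3/def2-mSVP in the gas phase (above the products as the data set optimised them together, as one complex).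

That leaves the verdicts, item by item. On the height of the climb: the blind forecast of 68.0 kcal/mol for the barrier in enthalpy at B97-D3/def2-mSVP in the gas phase (above the reactant as the data set optimised it) came out 23.4 kcal/mol too low. On the carbon-carbon bond that breaks: the blind forecast of 2.20 Å for C3-C8 at the transition state came out 0.21 Å too short. On the amide bond: the forecast of 1.90 Å for N6-C9 came out 0.21 Å too long. On the look of the saddle point: the blind forecast that the transition state would be late does not hold: the saddle point is central.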